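Look first at what sits on the reacting atoms. In the ring compound `Cl[c:8]1o[cH:7][cH:2][cH:3]1`, C8 carries a chlorine and is joined to the ring oxygen, while C7, on the other side of that oxygen, carries only hydrogen. In its partner `CC(=O)/[CH:6]=[CH:4]/Cl`, C6 bears the acetyl group and C4 bears a chlorine. Which bonds must change? C8-C4 forms and C7-C6 forms, and the product is `CC(=O)[C@@H:6]1[C@@H:7]2O[C@@:8](Cl)([CH:3]=[CH:2]2)[C@H:4]1Cl`. The reacting atoms make a ring of six atoms at the transition state, in the exo shape, with the enone s-cis.

How high is the climb? The forecaster reasoned that the five-membered ring would be a reluctant diene. It thought that the acetyl group should help the partner, and that the chlorine on C4 should help much less. It expected a barrier somewhat above that of simpler pairings of this kind. For the reaction energy, the forecaster argued that the ring would give up its special stabilisation, and that the bicyclic product should be an uneasy one. It also reasoned that two new sigma bonds would replace two pi bonds, so it expected only a slight release of energy.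

Now you need a convention: energies are given in electronic energy at ωB97M-V/def2-TZVP//B3LYP-D3(BJ)/def2-SVP in the gas phase, unless something else is named, and a barrier is counted from the separated molecules. For this saddle point the calculation finds a barrier in electronic energy above the separated molecules at ωB97M-V/def2-TZVP//B3LYP-D3(BJ)/def2-SVP in the gas phase that comes to 19.8 kcal/mol. On that climb, the blind forecast of 18.0 kcal/mol for the barrier in electronic energy above the separated molecules at ωB97M-V/def2-TZVP//B3LYP-D3(BJ)/def2-SVP in the gas phase was 1.8 kcal/mol too low, which counts as a hit. The blind forecast of -8.0 kcal/mol for the reaction energy in electronic energy between the separate, relaxed molecules of the two sides at ωB97M-V/def2-TZVP//B3LYP-D3(BJ)/def2-SVP in the gas phase was 8.0 kcal/mol too high.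

What do you get when the geometries stay and the level changes? Side by side, with the saddle point and the minima on both sides kept as optimised at B3LYP-D3(BJ)/def2-SVP, the barrier in electronic energy above the separated molecules in the gas phase comes to 16.4 kcal/mol at B3LYP-D3(BJ)/def2-SVP, 16.8 kcal/mol at M06-2X/6-311+G(d,p), 13.2 kcal/mol at PBE0-D3(BJ)/def2-SVP and 19.8 kcal/mol at ωB97M-V/def2-TZVP. Measured against the geometry's own level, going from B3LYP-D3(BJ)/def2-SVP to M06-2X/6-311+G(d,p)//B3LYP-D3(BJ)/def2-SVP, in electronic energy in the gas phase, moves the barrier, counted from the separated molecules, by 0.4 kcal/mol, which counts as about the same. For the remaining functional, going from B3LYP-D3(BJ)/def2-SVP to PBE0-D3(BJ)/def2-SVP//B3LYP-D3(BJ)/def2-SVP, in electronic energy in the gas phase, lowers the barrier, counted from the separated molecules, by 3.2 kcal/mol.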